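`C[N+:6](C)([O-:9])[CH2:3]/[CH:7]=[CH:2]/c1ccc(C#N)cc1`

How much does the barrier of this oxygen shift care whether the ring on C2 carries a para cyano group or a meta fluorine? Start from what is drawn. The pair is `C[N+](C)([O-])C/C=C/c1ccc(C#N)cc1`, the 4-cyanophenyl member, and `C[N+](C)([O-])C/C=C/c1cccc(F)c1`, the 3-fluorophenyl member. The full labelled step for the cyano compound: `C[N+:6](C)([O-:9])[CH2:3]/[CH:7]=[CH:2]/c1ccc(C#N)cc1>>C[N:6](C)[O:9][C@@H:2](c1ccc(C#N)cc1)[CH:7]=[CH2:3]`. N6 carries two methyl groups, the oxygen O9 and the methylene carbon C3; C3 is joined to C7, and C7 is double-bonded to C2, which holds the ring. In the same step C2-O9 forms, C3-N6 breaks, C2-C7 drops to a single bond and C7-C3 rises to a double bond.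

The varied group is the aryl group on C2, an atom that gains a bond. The cyano group and the fluorine themselves sit out on the ring, away from the reacting atoms; everything else in the two molecules is identical. Open points for these notes: what does the swap do to the barrier? Which of C2-O9 and C3-N6 has come further at the saddle point, in each member? Do the charges on the reacting atoms differ? Does the step end at the same place?

Energies now. The level is ωB97M-V/def2-TZVP//B3LYP-D3(BJ)/def2-SVP in the gas phase and the energies are given in electronic energy, unless something else is named; a barrier is counted from the reactant at its lowest located minimum. For the barrier itself, the calculation says that from the 3-fluorophenyl member to the 4-cyanophenyl member the barrier in electronic energy above the reactant at its lowest located minimum at ωB97M-V/def2-TZVP//B3LYP-D3(BJ)/def2-SVP in the gas phase goes up by 1.5 kcal/mol, from 20.4 kcal/mol to 21.9 kcal/mol.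

Now each transition state. By bond order is meant the Wiberg bond order in the IAO basis, by charge the IAO charge, at B3LYP-D3(BJ)/def2-SVP. The varied group stands on C2. The bond to ask about is C2-O9, then C3-N6 at the other end of the chain. How far has each come in the cyano compound? At the transition state of the 4-cyanophenyl member, C2-O9 is less advanced than C3-N6. Same question for the fluoro compound: at the transition state of the 3-fluorophenyl member, C2-O9 is less advanced than C3-N6. And the place of the saddle point along the path? The transition state is central in both members. How do the two compare in bond progress, in the charges on C2, C3, N6 and O9 and in how evenly the bonds change? The two members are about the same in the mean share of their change in bond order that the two forming and breaking bonds have made, the charge on C2, the charge on C3, the charge on N6, the charge on O9 and the synchronicity, all at the transition state.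

Where does each step end, counted from its reactant to its product? The reaction energy in electronic energy between the separate, relaxed molecules of the two sides at ωB97M-V/def2-TZVP//B3LYP-D3(BJ)/def2-SVP in the gas phase for the 3-fluorophenyl member, -11.4 kcal/mol, is lower than that for the 4-cyanophenyl member, -9.8 kcal/mol. One more pair of barriers from the calculation, to read beside the pair already noted: the barrier in electronic energy above the reactant at its lowest located minimum at B3LYP-D3(BJ)/def2-SVP in the gas phase for the 3-fluorophenyl member, 9.2 kcal/mol, and that for the 4-cyanophenyl member, 9.7 kcal/mol, are about the same.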